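Which bonds have to be made and broken in `Fc1c(F)c(F)c([C:3]2=[CH:7][C@@H:5]3[CH:2]=[CH:9][C@H:11]2[CH2:8][CH2:4]3)c(F)c1F>>Fc1c(F)c(F)c(-[c:3]2[cH:7][cH:5][cH:2][cH:9][cH:11]2)c(F)c1F.[CH2:8]=[CH2:4]`? C5-C4 and C11-C8 are the two that break, and no new bond joins two atoms that are unbonded on the left.

The step drawn here, read from left to right, is a retro-Diels-Alder loss of an alkene from a bicyclooctadiene to an arene.

What is the molecule on the left? It is a bicyclooctadiene with C5 and C11 as its bridgeheads, each bearing one hydrogen. Three bridges of two carbons join them: C7 and C3, double-bonded to each other; C2 and C9, also double-bonded to each other; and C4 and C8, two methylene carbons linked by a single bond. C5 is bonded to C7, C2 and C4, and C11 is bonded to C3, C9 and C8.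

What sits on these atoms? C3 carries a pentafluorophenyl ring through a single bond, with a fluorine on each of the five remaining carbons of that ring. C3 is the direct neighbour of the bridgehead C11. C7, C2 and C9 each bear one hydrogen.

What stands on the right? There are two molecules. One is ethene, `[CH2:8]=[CH2:4]`, made of C8 and C4 with their hydrogens. C8-C4 rises to a double bond. The other is the arene `Fc1c(F)c(F)c(-[c:3]2[cH:7][cH:5][cH:2][cH:9][cH:11]2)c(F)c1F`, whose new ring is made of the six carbons C3, C7, C5, C2, C9 and C11, with the pentafluorophenyl ring on C3. C5-C7, C5-C2, C3-C11 and C11-C9 gain double-bond character. C7-C3 and C9-C2, drawn double on the left, become ring bonds of the arene.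

One set of geometries, optimised at B3LYP-D3(BJ)/def2-SVP, serves both levels; each reaction energy is taken between the separate, relaxed molecules of the two sides; the comparison is of electronic energies in the gas phase. The reaction energy of this step is -0.6 kcal/mol at B3LYP-D3(BJ)/def2-SVP, -7.1 kcal/mol at B3LYP-D3(BJ)/def2-TZVP, a shift of -6.5 kcal/mol. Over 149 counted steps of this class, the shift has its median at -6.1 kcal/mol; -6.6 kcal/mol to -5.8 kcal/mol holds eight of ten; this step is among those counted and lies inside that span. For a further step in this class, take 6.1 kcal/mol off its reaction energy at B3LYP-D3(BJ)/def2-SVP to estimate the one at B3LYP-D3(BJ)/def2-TZVP, usually to within 0.5 kcal/mol, as far as that span reaches from the median; the margin tells how well the one level can stand in for the other in this class, not how accurate either is. Applied to this step, the rule turns -0.6 kcal/mol into -6.7 kcal/mol (less 6.1 kcal/mol); the calculation at B3LYP-D3(BJ)/def2-TZVP has -7.1 kcal/mol, 0.4 kcal/mol away, inside the margin.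

How often such an estimate holds was counted on some computed cases of the class; for further cases it may hold less often.

On the same geometries the more reliable ωB97M-V/def2-TZVP gives this step a reaction energy of +2.5 kcal/mol. Whether the step is uphill or downhill therefore depends on the level.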